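The step to follow is `CC[C:8](=[CH2:7])[CH2:2][O:4][S@:1](=O)C(C)(C)C>>CC[C:8]([CH2:7][S:1](=O)(C(C)(C)C)=[O:4])=[CH2:2]`. On the left, S1 carries a tert-butyl group and a doubly bonded oxygen atom besides O4, and O4 links S1 to the methylene carbon C2. C2 stands on C8, which bears an ethyl group and is joined by its double bond to the terminal methylene carbon C7. As drawn, from left to right, this step is a [2,3] rearrangement of an allyl sulfinate to an allyl sulfone. Read across the arrow, C7-S1 forms and C2-O4 breaks. In the same step, C7-C8 drops to a single bond, C8-C2 rises to a double bond, and O4-S1 rises to a double bond. At the transition state the reacting atoms S1, O4, C2, C8 and C7 form a ring of five atoms.

The drawing leaves several matters open. Does an intermediate separate the making of one bond from the breaking of the other? In the calculation, the path runs in one stage. How long are the two bonds at the saddle point, which has a single imaginary frequency of 312i cm-1? The optimised structure has lengths of 2.59 Å for C7-S1 and 2.10 Å for C2-O4 at the transition state. The two ends of the path frame these values, with C2-O4 measuring 1.44 Å at the reactant end of the path and C7-S1 measuring 1.85 Å at the product end of the path.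

Lengths alone give no common scale for the two bonds, and bond orders supply one. Here the bond orders are of Wiberg's kind, in the IAO basis and the charges are IAO charges, at B3LYP-D3(BJ)/def2-SVP. Which of the two bonds has come further? The saddle point carries a bond order of 0.20 for C7-S1 at the transition state and a bond order of 0.34 for C2-O4. On the scale of each bond's whole change, C7-S1 has made 27% of its change in bond order, and C2-O4 has made 63% of its change in bond order. As for the sequence, along the path C7-S1 lags behind C2-O4. Where on the path does this structure stand? The two forming and breaking bonds have made 45% of their change in bond order on average at the transition state, and the saddle point is central.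

Which atoms of the chain take up the change in charge as C2-O4 stretches? The oxygen atom O4 goes from a charge of -0.57 e on O4 at the reactant end of the path to a charge of -0.76 e on O4 at the transition state. The sulfur atom S1 goes from a charge of 1.18 e on S1 at the reactant end of the path to a charge of 1.37 e on S1 at the transition state.

How high is the climb to this structure, and where does the step end? For the energies, the level is PBE0-D3(BJ)/def2-TZVP//B3LYP-D3(BJ)/def2-SVP in the gas phase, the energies are given in electronic energy and a barrier is counted from the reactant at its lowest located minimum, unless something else is named. The climb comes out as a 30.0 kcal/mol barrier in electronic energy above the reactant at its lowest located minimum at PBE0-D3(BJ)/def2-TZVP//B3LYP-D3(BJ)/def2-SVP in the gas phase. At the far end of the path, the calculation arrives at a reaction energy of -14.3 kcal/mol in electronic energy between the reactant and the product, each at its lowest located minimum at PBE0-D3(BJ)/def2-TZVP//B3LYP-D3(BJ)/def2-SVP in the gas phase.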